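Two bonds have to be broken in `C[N:1]1[C:9](=[O:3])[C:6](=O)[C:4](Cl)=[C:2]1c1ccc(Br)cc1>>C/[N:1]=[C:2](\c1ccc(Br)cc1)[C:4](Cl)=[C:6]=O.[C-:9]#[O+:3]`: N1-C9 and C9-C6, the two ring bonds at C9. As drawn, from left to right, this step is a loss of carbon monoxide from a pyrrole-2,3-dione to an imidoylketene.

The reactant `C[N:1]1[C:9](=[O:3])[C:6](=O)[C:4](Cl)=[C:2]1c1ccc(Br)cc1` is a five-membered ring of one nitrogen atom and four carbon atoms. Read round the ring, these atoms are N1, C9, C6, C4 and C2, and C2 is bonded back to N1. Every one of them takes part in the change. N1 carries a methyl group, which stays on it. C9 is a carbonyl carbon, double-bonded to O3 and held in the ring by N1 and C6. C6, its neighbour, is a second carbonyl carbon, and its oxygen atom bears no label. The two carbonyl groups therefore stand side by side in the ring. C4 carries a chlorine atom and is double-bonded to C2. C2 carries a para-bromophenyl group and is single-bonded to N1.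

The step removes C9 and O3 as one molecule, carbon monoxide, drawn as `[C-:9]#[O+:3]`. No new bond forms between atoms that were apart in the reactant: the other four changes are changes of order in bonds already present. N1-C2 rises to a double bond, so N1 ends with two neighbours, the methyl group and C2. C4-C2 drops to a single bond. C6-C4 rises to a double bond, and C6, now bonded only to C4 and its oxygen atom, becomes the central carbon of the ketene unit. C9-O3 rises to a triple bond in the departing molecule, where O3 is the only partner left to C9; as drawn, that carbon bears a formal negative charge and that oxygen a formal positive one.

The open-chain product `C/[N:1]=[C:2](/[C:4](Cl)=[C:6]=O)c1ccc(Br)cc1` keeps every other atom of the reactant. The chlorine atom remains on C4 and the para-bromophenyl group remains on C2, each beside a bond whose order changes. The two breaking bonds share C9, the carbon that departs with O3.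

A bond's progress is the share made of its change in Wiberg bond order from end to end of the path; the energies, electronic, in the gas phase, at B3LYP-D3(BJ)/def2-SVP, count from the minimum at the reactant end of the path. The barrier comes to 50.5 kcal/mol, the reaction energy to +42.8 kcal/mol. The saddle point has N1-C9 at 2.16 Å (bond order 0.27) and C9-C6 at 2.31 Å (bond order 0.21). At the saddle point the two breaking bonds have come 77% of their way on the mean; its class, 193 steps computed alike, has a median of 74%, with eight of ten from 72% to 77%: this step lies at the upper edge of that span, within a point of its end. Up to a reaction energy of +37.8 kcal/mol, their median, these steps make up the less uphill half, with saddle points at a median of 73%; the other half at 75%: in this class the bonds have come less far at the saddle points of the less uphill steps; this step is of the more uphill half. Three classes, computed alike and ordered by their median reaction energies, each with that median and, behind it, the median of how far the bonds have come at its saddle points: a 1,3-dipolar cycloaddition of an azomethine ylide to an alkyne, 127 steps: -67.6 kcal/mol, 21%; a [2+2] cycloaddition of two ketenes to a cyclobutane-1,3-dione, 68 steps: -27.8 kcal/mol, 39%; this step's class, 193 steps: +37.8 kcal/mol, 74%. Within 3 points of the median of this step's class: there lie eight of ten or more of its steps, and so much a next step of the class has to allow for; less far the less uphill that next step is. B3LYP-D3(BJ)/def2-SVP puts this step's reaction energy too high: on the same geometries ωB97M-V/def2-TZVP gives +33.9 kcal/mol. At ωB97M-V/def2-TZVP the median reaction energy for this step's class would be about +29 kcal/mol in place of +37.8 kcal/mol.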